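Which bonds have to be made and which broken, between which labelled atoms, can be read from the reaction as drawn: `C[N:4]1[C:8](=[O:9])[C:3](=O)[CH:1]=[C:5]1C=O>>C/[N:4]=[C:5](\C=O)[CH:1]=[C:3]=O.[C-:8]#[O+:9]`. The step drawn here, read from left to right, is a loss of carbon monoxide from a pyrrole-2,3-dione to an imidoylketene.

The reactant is one molecule built on a five-membered ring of one nitrogen and four carbon atoms. In that ring N4 bears a methyl group, C5 bears a formyl group, C1 bears one hydrogen, and C8 and C3 are neighbouring carbonyl carbons. The product side holds two molecules: an open chain in which N4, C5, C1 and C3 are linked in that order, and carbon monoxide, made of C8 and O9. Two bonds break, N4-C8 and C8-C3, and C8 keeps O9 as its one partner. No new bond joins two atoms that are apart on the reactant side; the other changes in the drawing are changes of order between atoms already bonded. N4-C5 rises to a double bond, and C1-C5 drops to a single bond. C3-C1 rises to a double bond, which gives C3 a double bond on each side, one to C1 and one to its oxygen. C8-O9 is drawn double in the ring and triple in carbon monoxide, where C8 carries a formal negative charge and O9 a formal positive charge.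

A reaction energy here is the product side's energy less the reactant side's, taken between the separate, relaxed molecules of the two sides; the class is one in which one molecule becomes two; a single level serves throughout, B3LYP-D3(BJ)/def2-SVP in the gas phase, for geometries and harmonic frequencies too. This step has an electronic reaction energy of 39.2 kcal/mol; with zero-point energy it stands at 34.1 kcal/mol: a correction of -5.1 kcal/mol. Zero-point energy is what vibrations hold even at absolute zero; two molecules made from one have fewer vibrations together than the one had. Over 8,144 computed steps of every class in which one molecule becomes two (up to 24 non-hydrogen atoms), the corrections centre on a median of -3.8 kcal/mol, with four in five between -5.0 kcal/mol and -2.4 kcal/mol; a step of an unknown class can go by this: take 3.8 kcal/mol off its electronic reaction energy, give or take 1.4 kcal/mol. Set apart as this class, 226 counted steps show a median correction of -4.8 kcal/mol, with -5.1 kcal/mol to -4.6 kcal/mol for four in five; this step lies at the lower end of that range. The class's rule gives a further step's reaction energy with zero-point energy as its electronic reaction energy less 4.8 kcal/mol, give or take 0.3 kcal/mol, that range's farthest reach from its median; the margins told here describe the correction's spread, not the reaction energy's accuracy. The coarser rule, worked on this step, gives 35.4 kcal/mol where the calculation has 34.1 kcal/mol: 1.3 kcal/mol apart, inside the coarser rule's margin of 1.4 kcal/mol. The class's rule, worked likewise: 39.2 kcal/mol less 4.8 kcal/mol gives 34.4 kcal/mol, 0.3 kcal/mol from the computed 34.1 kcal/mol, inside the class's margin of 0.3 kcal/mol; of the two the class's rule lands nearer. B3LYP-D3(BJ)/def2-SVP puts this step's electronic reaction energy too high: on the same geometries ωB97M-V/def2-TZVP gives +29.2 kcal/mol.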